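Two bonds have to change in `CC(C)O[c:5]1[c:9]([O:8][CH2:7][CH:4]=[CH2:2])[cH:1][cH:3][cH:13][cH:10]1>>CC(C)O[C@@:5]1([CH2:2][CH:4]=[CH2:7])[C:9](=[O:8])[CH:1]=[CH:3][CH:13]=[CH:10]1`: C5-C2 forms and O8-C7 breaks. What else has to happen in the same step? C9-O8 rises to a double bond, C7-C4 rises to a double bond and C4-C2 drops to a single bond. The benzene ring of the ether is gone in the product, which has a carbonyl group at C9 and carries both the isopropoxy group and the allyl chain on C5. The step drawn here, read from left to right, is a Claisen-type [3,3]-sigmatropic rearrangement of an allyl vinyl or allyl aryl ether, sulfide or amine.

What has to be known before any barrier for this step can be trusted? First, where the structures come from. The saddle point and the minima on both sides were optimised at B3LYP-D3(BJ)/def2-SVP in the gas phase, and every other level named here is a single point on those geometries. The saddle point has a chair shape, in a ring of six of the reacting atoms. Second, how the energies are counted: here the level is B3LYP-D3(BJ)/def2-SVP in the gas phase, energies are told in electronic energy and a barrier is measured from the reactant at its lowest located minimum, save where something else is named.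

How high does the step reach on the structures as optimised? The calculation finds a barrier of 31.9 kcal/mol in electronic energy above the reactant at its lowest located minimum at B3LYP-D3(BJ)/def2-SVP in the gas phase. Is that number tied to its level? What do the same structures show with the dispersion term removed? That single point carries a barrier of 38.0 kcal/mol in electronic energy above the reactant at its lowest located minimum at B3LYP/def2-SVP//B3LYP-D3(BJ)/def2-SVP in the gas phase. A second basis set is the next question, and the single point there shows a barrier of 36.2 kcal/mol in electronic energy above the reactant at its lowest located minimum at B3LYP/6-31G(d)//B3LYP-D3(BJ)/def2-SVP in the gas phase. A second functional enters with a barrier of 40.4 kcal/mol in electronic energy above the reactant at its lowest located minimum at ωB97X-D/def2-SVP//B3LYP-D3(BJ)/def2-SVP in the gas phase. Its companion with the other basis set shows a barrier of 37.4 kcal/mol in electronic energy above the reactant at its lowest located minimum at ωB97X-D/6-311+G(d,p)//B3LYP-D3(BJ)/def2-SVP in the gas phase.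

What separates the two minima themselves? The structures as optimised carry a 12.9 kcal/mol reaction energy in electronic energy between the reactant and the product, each at its lowest located minimum at B3LYP-D3(BJ)/def2-SVP in the gas phase. In the same order as before, the first two single points show a 16.6 kcal/mol reaction energy in electronic energy between the reactant and the product, each at its lowest located minimum at B3LYP/def2-SVP//B3LYP-D3(BJ)/def2-SVP in the gas phase, then a 14.7 kcal/mol reaction energy in electronic energy between the reactant and the product, each at its lowest located minimum at B3LYP/6-31G(d)//B3LYP-D3(BJ)/def2-SVP in the gas phase. The remaining two show a 12.0 kcal/mol reaction energy in electronic energy between the reactant and the product, each at its lowest located minimum at ωB97X-D/def2-SVP//B3LYP-D3(BJ)/def2-SVP in the gas phase, then a 9.4 kcal/mol reaction energy in electronic energy between the reactant and the product, each at its lowest located minimum at ωB97X-D/6-311+G(d,p)//B3LYP-D3(BJ)/def2-SVP in the gas phase.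

How large is each step away from the level of the geometries? Take the dispersion term on its own: at B3LYP-D3(BJ)/def2-SVP, in electronic energy, the D3(BJ) dispersion term lowers the barrier, counted from the reactant at its lowest located minimum, by 6.1 kcal/mol. For the second basis set, going from B3LYP-D3(BJ)/def2-SVP to B3LYP/6-31G(d)//B3LYP-D3(BJ)/def2-SVP, in electronic energy in the gas phase, raises the barrier, counted from the reactant at its lowest located minimum, by 4.3 kcal/mol (this shift includes the effect of dropping the dispersion correction). For the second functional, going from B3LYP-D3(BJ)/def2-SVP to ωB97X-D/def2-SVP//B3LYP-D3(BJ)/def2-SVP, in electronic energy in the gas phase, raises the barrier, counted from the reactant at its lowest located minimum, by 8.5 kcal/mol. With its companion basis set, going from B3LYP-D3(BJ)/def2-SVP to ωB97X-D/6-311+G(d,p)//B3LYP-D3(BJ)/def2-SVP, in electronic energy in the gas phase, raises the barrier, counted from the reactant at its lowest located minimum, by 5.5 kcal/mol.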